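The forecaster in this case had a drawing to go on: the two structures, the bonds that change, the level, the medium and the question put to it. It could see no energy, no length and no bond order of the calculation. The step that it looked at is `COc1ccc([CH:7]=[N+:8]=[N-:6])cc1.FC(F)(F)C[C:1]#[CH:5]>>COc1ccc([C@@H:7]2[N:8]=[N:6][CH:5]=[C:1]2CC(F)(F)F)cc1`. The step drawn here, read from left to right, is a 1,3-dipolar cycloaddition of a diazo compound to an alkyne. Partner A is `COc1ccc([CH:7]=[N+:8]=[N-:6])cc1`, which bears N6, C7 and N8, and partner B is `[CH:5]#[C:1]CC(F)(F)F`, which bears C1 and C5.

Start with the drawing. C7 carries a hydrogen and the methoxyphenyl ring, and N8 stands between C7 and N6. C1 carries the trifluoroethyl chain, and C5 is the terminal carbon of the alkyne, with its hydrogen. C7 is joined to C1 and N6 to C5, so a ring of five atoms closes, and C7 keeps its hydrogen in the product. C7-N8 drops to a single bond. In the drawn product N8 and N6 are joined by a double bond, and so are C1 and C5.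

From these structures the forecaster reasoned that the methoxyphenyl group would make C7 a good nucleophilic terminus. It reasoned that the trifluoroethyl group would make the alkyne a somewhat better acceptor. The forecaster judged that joining C7 to C1 would be the electronically less favored sense, since C5 should carry the larger acceptor coefficient. It expected the aryl group on C7 to come into contact with the trifluoroethyl chain on C1. Both effects should push the barrier up relative to the other regiochemistry, and the forecaster concluded that the barrier from the prereaction complex would carry both penalties. The forecaster argued that the same two effects would counteract the pull toward an advanced C7-C1 bond. It expected the two forming bonds to be developed to nearly the same degree, with N6-C5 slightly shorter if anything. With that barrier and an exergonic ring closure, the transition state should lie roughly midway along the path, like neither the reactants nor the product.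

The calculation now takes over, and one convention comes with it: here the level is ωB97M-V/def2-TZVP//B3LYP-D3(BJ)/def2-SVP in the gas phase, energies are told in free energy (low modes after Grimme, 1 M) and a barrier is measured from the complex of the two partners, save where something else is named. The calculation gives a barrier that comes to 9.3 kcal/mol above the separated molecules, in electronic energy at B3LYP-D3(BJ)/def2-SVP in the gas phase. The main figure of this step is a barrier that comes to 22.8 kcal/mol above the complex of the two partners, in free energy (low modes after Grimme, 1 M) at ωB97M-V/def2-TZVP//B3LYP-D3(BJ)/def2-SVP in the gas phase. The blind forecast of 26.0 kcal/mol for the barrier in free energy (low modes after Grimme, 1 M) above the complex of the two partners at ωB97M-V/def2-TZVP//B3LYP-D3(BJ)/def2-SVP in the gas phase proved 3.2 kcal/mol too high. Over the whole step the calculation then has a reaction energy that comes to -42.6 kcal/mol between the minima at the two ends of the path, in free energy (low modes after Grimme, 1 M) at ωB97M-V/def2-TZVP//B3LYP-D3(BJ)/def2-SVP in the gas phase.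

What does each partner pay to reach the saddle point? The electronic distortion energy of partner B at B3LYP-D3(BJ)/def2-SVP in the gas phase, 11.3 kcal/mol, is smaller than that of partner A, 16.9 kcal/mol. Against these costs stands an electronic interaction energy of -18.8 kcal/mol between the two distorted partners at the transition state at B3LYP-D3(BJ)/def2-SVP in the gas phase. On the orbital side, the gap from the HOMO of partner B to the LUMO of partner A at B3LYP-D3(BJ)/def2-SVP, 6.4 eV, is larger than the gap from the HOMO of partner A to the LUMO of partner B at B3LYP-D3(BJ)/def2-SVP, 5.7 eV.

Now the geometry of the saddle point, where the reacting atoms form a ring of five atoms. The optimised structure has C7-C1 measuring 2.28 Å at the transition state. The forecast of 2.32 Å for C7-C1 proved 0.04 Å too long, which counts as a hit. On the nitrogen side stands N6-C5 measuring 2.25 Å. The forecast of 2.28 Å for N6-C5 proved 0.03 Å too long, which counts as a hit. The path ends with C7-C1 measuring 1.51 Å at the product end of the path and N6-C5 measuring 1.43 Å.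

The charges are IAO charges and the bond orders are of Wiberg's kind, in the IAO basis, at B3LYP-D3(BJ)/def2-SVP. In these terms, the bond order of C7-C1 at the transition state, 0.28, and that of N6-C5, 0.28, are about the same. The bonds already present in the partners show a C7-N8 bond order of 1.27 at the transition state, a C1-C5 bond order of 2.56 and an N8-N6 bond order of 2.27. How far have the new bonds come? C7-C1 has made 28% of its change in bond order, and N6-C5 has made 25% of its change in bond order. On average the two forming bonds stand at 27% of their change in bond order. At the transition state, C7-C1 and N6-C5 are about equally far along. Along the path the bonds change in one stage. That leaves the place of the transition state on the path. The blind forecast that the transition state would be central does not hold: the transition state is early.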